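Start with me at the reactant end of the path, where every bond is still as drawn and nothing has begun to change. You have two partners. One is the terminal alkyne `C#CCC(C)(C)C`, the other is the sulfenic acid `CSO`. Write them with labels on the reacting atoms and you get the whole step: `CC(C)(C)C[C:5]#[CH:2].C[S:7][OH:8]>>CC(C)(C)C/[CH:5]=[CH:2]/[S@:7](C)=[O:8]`. As drawn, from left to right, this step is a syn addition of a sulfenic acid to an alkyne over five centres, giving the vinyl sulfoxide.

What can you read off the drawing? In the alkyne, C5 carries the carbon chain that ends in the tert-butyl group, and C2 is the terminal carbon with its own hydrogen. In the acid, S7 carries a methyl group and O8, and O8 carries H8. Now compare the two sides. On the right, the former H8 sits on C5, S7 sits on C2, and O8 is doubly bonded to S7. So C5-H8 forms, C2-S7 forms and O8-H8 breaks: two bonds form and one breaks. C5-C2 is drawn triple on the left and double on the right. How these changes are spaced along the path, and what they cost in energy, is for the calculation to say.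

Two conventions before we walk. The level is B3LYP-D3(BJ)/def2-SVP in the gas phase, the energies are given in electronic energy and a barrier is counted from the complex of the two partners, unless something else is named. The bond orders are of Wiberg's kind, in the IAO basis.

Keep your eye on H8, O8, C5, C2 and S7: at 23% of the stretch of the path in which the bonds change, the electronic energy at B3LYP-D3(BJ)/def2-SVP in the gas phase is 13.6 kcal/mol above the complex of the two partners, with C5-H8 at 1.82 Å (bond order 0.10), C2-S7 at 2.63 Å (0.14), O8-H8 at 1.00 Å (0.76).

Where does the transition state lie? The transition state lies at 50% of the stretch of the path in which the bonds change. How high is it? The calculation gives a barrier that comes to 19.6 kcal/mol in electronic energy above the complex of the two partners at B3LYP-D3(BJ)/def2-SVP in the gas phase. Beside it stands a barrier that comes to 22.7 kcal/mol in electronic energy above the complex of the two partners at ωB97M-V/def2-TZVP//B3LYP-D3(BJ)/def2-SVP in the gas phase.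

And how far have the three bonds come by bond order at that saddle point? The three forming and breaking bonds have made 41% of their change in bond order at the transition state, on average: by that measure (under 40% early, over 60% late) it is central; where it lies on the way, in per cent of the stretch, is another measure.

Do O8-H8 and C5-H8 change together, or one after the other? Along the path O8-H8 and C5-H8 change together. At the transition state, O8-H8 and C5-H8 are about equally far along. What about C2-S7, the bond to sulfur? C2-S7 has made half of its change by 51% of the stretch of the path in which the bonds change. The path runs in one stage.

Now look again at C5-H8, C2-S7 and O8-H8: at 99% of the stretch of the path in which the bonds change, the electronic energy at B3LYP-D3(BJ)/def2-SVP in the gas phase is 5.4 kcal/mol below the complex of the two partners, with C5-H8 at 1.11 Å (bond order 0.86), C2-S7 at 1.88 Å (0.83), O8-H8 at 1.88 Å (0.06).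

From the point at 99% of that stretch the energy has 7.4 kcal/mol yet to fall to the minimum at the product end of the path. The step has a reaction energy of -12.8 kcal/mol in electronic energy between the minima at the two ends of the path at B3LYP-D3(BJ)/def2-SVP in the gas phase. The def2-SVP basis is too small for the bonds of oxidised sulfur. With the geometries unchanged, a better level, ωB97M-V/def2-TZVP, gives this step a reaction energy of -19.9 kcal/mol.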